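I start with what is drawn. The first molecule is `COC(=O)[C:2](C#N)=[N+:6]=[N-:1]`. C2 bears a methyl ester group and a cyano group, and it is joined to N6, which is joined to the terminal N1. The second molecule is `O=[N+]([O-])[CH:5]=[CH2:4]`. C5 bears the nitro group, and C4 is a plain methylene end. The product is `COC(=O)[C@:2]1(C#N)[N:6]=[N:1][C@H:5]([N+](=O)[O-])[CH2:4]1`.

Now the bonds. C2-C4 forms. N1-C5 forms. C4-C5 drops to a single bond. C2-N6 drops to a single bond. The product ring holds C2, N6, N1, C5 and C4. In the transition state the reacting atoms form a ring of five atoms, and the ester carbonyl group is s-trans to the reacting C2-N6 double bond.

Next, how high is the climb? The forecaster reasoned that the ester and cyano groups on the diazo carbon would make the dipole a sluggish nucleophile. It reasoned that the nitro group would make the alkene a strong acceptor, so that donation would run from dipole to alkene. It mistakenly counted both partners as deactivated, though the nitro group in fact activates the alkene towards a donor; on that mistaken premise they should still leave a wide frontier gap, so the forecaster expected a barrier on the high side for this kind of ring closure. It thought that the s-trans arrangement would keep the barrier from going higher still.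

And the reaction energy? The forecaster reasoned that trading two pi bonds for two sigma bonds should release much energy. It expected the lost conjugation of the diazo compound and the new quaternary carbon to trim that release.

I need a convention before any energy: the level is ωB97M-V/def2-TZVP//B3LYP-D3(BJ)/def2-SVP in the gas phase and the energies are given in electronic energy, unless something else is named; a barrier is counted from the separated molecules. For this saddle point the calculation finds a 17.3 kcal/mol barrier in electronic energy above the separated molecules at ωB97M-V/def2-TZVP//B3LYP-D3(BJ)/def2-SVP in the gas phase. On the height of the climb, the blind forecast of 21.0 kcal/mol for the barrier in electronic energy above the separated molecules at ωB97M-V/def2-TZVP//B3LYP-D3(BJ)/def2-SVP in the gas phase was 3.7 kcal/mol too high. The ring closure comes with a -25.0 kcal/mol reaction energy in electronic energy between the separate, relaxed molecules of the two sides at ωB97M-V/def2-TZVP//B3LYP-D3(BJ)/def2-SVP in the gas phase. The blind forecast of -26.0 kcal/mol for the reaction energy in electronic energy between the separate, relaxed molecules of the two sides at ωB97M-V/def2-TZVP//B3LYP-D3(BJ)/def2-SVP in the gas phase was 1.0 kcal/mol too low, which counts as a hit.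

That is one number for this barrier. I keep the geometries and change the level: the barrier in electronic energy above the separated molecules in the gas phase, always with the saddle point and the minima on both sides as optimised at B3LYP-D3(BJ)/def2-SVP, comes to 11.8 kcal/mol at B3LYP-D3(BJ)/def2-SVP, 19.2 kcal/mol at B3LYP/6-31G(d), 11.2 kcal/mol at PBE0-D3(BJ)/def2-SVP, 15.9 kcal/mol at ωB97X-D/def2-SVP and 17.3 kcal/mol at ωB97M-V/def2-TZVP. I take the shifts one at a time. Set against B3LYP-D3(BJ)/def2-SVP, B3LYP/6-31G(d)//B3LYP-D3(BJ)/def2-SVP raises the barrier, counted from the separated molecules, by 7.4 kcal/mol, both in electronic energy in the gas phase. Set against B3LYP-D3(BJ)/def2-SVP, PBE0-D3(BJ)/def2-SVP//B3LYP-D3(BJ)/def2-SVP moves the barrier, counted from the separated molecules, by 0.6 kcal/mol, which counts as about the same, both in electronic energy in the gas phase. Set against B3LYP-D3(BJ)/def2-SVP, ωB97X-D/def2-SVP//B3LYP-D3(BJ)/def2-SVP raises the barrier, counted from the separated molecules, by 4.1 kcal/mol, both in electronic energy in the gas phase.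

The medium is left. I begin with toluene: going from the gas phase to a conductor-like polarizable continuum model of toluene at B3LYP-D3(BJ)/def2-SVP, in electronic energy, raises the barrier, counted from the separated molecules, by 1.5 kcal/mol. With the other model, going from the gas phase to the SMD (solvation model based on density) continuum model of toluene at B3LYP-D3(BJ)/def2-SVP, in electronic energy, raises the barrier, counted from the separated molecules, by 1.1 kcal/mol. Then acetonitrile: going from the gas phase to a conductor-like polarizable continuum model of acetonitrile at B3LYP-D3(BJ)/def2-SVP, in electronic energy, raises the barrier, counted from the separated molecules, by 2.7 kcal/mol. Going from the gas phase to the SMD (solvation model based on density) continuum model of acetonitrile at B3LYP-D3(BJ)/def2-SVP, in electronic energy, raises the barrier, counted from the separated molecules, by 1.3 kcal/mol.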